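The forecaster saw the drawn structures, the bonds that change, the level and the medium. It saw no number of the calculation. The step it faced is this one: `O=[N+]([O-])c1cc[c:4](-[c:5]2[n:1][o:8][c:2](=O)[o:7]2)cn1>>O=[C:2]=[O:8].O=[N+]([O-])c1cc[c:4]([N:1]=[C:5]=[O:7])cn1`.

The step drawn here, read from left to right, is a loss of carbon dioxide from a dioxazolone to an isocyanate (the Lossen type).

What do the structures show? The reactant holds a five-membered ring with a nitropyridine attached to it. In that ring C5 is bonded to N1 and to O7, and N1 is bonded to O8. C2 joins O7 and O8 and carries a carbonyl oxygen outside the ring. C4, a carbon of the pyridine ring, is bonded to C5, and the nitro group stands on the pyridine carbon next to the ring nitrogen. On the right stand carbon dioxide, built from C2, O8 and the carbonyl oxygen, and the isocyanate, where N1 is bonded to both C4 and C5. Between the two sides C4-N1 forms, while C4-C5, N1-O8 and C2-O7 break. C5-O7 rises to a double bond, and O8-C2 gains double-bond character.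

How high should the barrier be? The forecaster reasoned that the pyridyl group would shift from C5 to N1 in the same event that would open the ring. It argued that an electron-poor ring would migrate less willingly, and that the nitro group and the ring nitrogen would therefore raise the barrier. It also reasoned that the strong gain from expelling carbon dioxide would pull the barrier down. The forecaster judged that a figure between these two pulls would be right.

What should the bonds look like at the top of the climb? The forecaster expected C2-O7 to be stretched and still unsevered, since carbon dioxide would still be forming. It reasoned that C4-N1 would have contracted partway to a full bond. The forecaster judged that the transition state would be central, with N1-O8 largely broken and the migration only partly done.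

How high is the barrier, then? Unless something else is named, an energy here is an electronic energy at ωB97M-V/def2-TZVP on geometries from B3LYP-D3(BJ)/def2-SVP in the gas phase, and a barrier is counted from the reactant at its lowest located minimum. The step as a whole comes with a -40.8 kcal/mol reaction energy in electronic energy between the separate, relaxed molecules of the two sides at ωB97M-V/def2-TZVP//B3LYP-D3(BJ)/def2-SVP in the gas phase. For the climb, the calculation gives a barrier of 44.7 kcal/mol in electronic energy above the reactant at its lowest located minimum at ωB97M-V/def2-TZVP//B3LYP-D3(BJ)/def2-SVP in the gas phase. The blind forecast of 34.0 kcal/mol for the barrier in electronic energy above the reactant at its lowest located minimum at ωB97M-V/def2-TZVP//B3LYP-D3(BJ)/def2-SVP in the gas phase was 10.7 kcal/mol too low.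

Where does the new bond stand at the saddle point? The isocyanate ends up with C4-N1 at 1.38 Å at the product end of the path, and the optimised saddle point has C4-N1 at 2.17 Å at the transition state. The forecast of 2.10 Å for C4-N1 was 0.07 Å too short, which counts as a hit.

And the bond to the oxygen that stays with the isocyanate? The ring begins with C2-O7 at 1.39 Å at the reactant end of the path, and the saddle point has C2-O7 at 2.30 Å at the transition state. The forecast of 1.85 Å for C2-O7 was 0.45 Å too short.

What of the two other bonds that break? The nitrogen-oxygen link begins with N1-O8 at 1.40 Å at the reactant end of the path, and the saddle point has N1-O8 at 1.90 Å at the transition state. The link to the pyridine begins with C4-C5 at 1.46 Å at the reactant end of the path, and the saddle point has C4-C5 at 1.53 Å at the transition state.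

Which motion carries the molecule across the saddle point? The computed structure has a single imaginary frequency of 343i cm-1. N1-O8 makes up 47% of the stretching of the four forming and breaking bonds in the imaginary mode, and C2-O7 makes up 33% of the stretching of the four forming and breaking bonds in the imaginary mode. C4-N1 makes up 19% of the stretching of the four forming and breaking bonds in the imaginary mode, and C4-C5 makes up 1% of the stretching of the four forming and breaking bonds in the imaginary mode.

What happens to the charge on the two ring oxygens? The charges are IAO charges and the bond orders are of Wiberg's kind, in the IAO basis, at B3LYP-D3(BJ)/def2-SVP. The calculation assigns a charge of -0.30 e on O7 at the reactant end of the path, beside a charge of -0.48 e on O7 at the transition state. The other oxygen has a charge of -0.20 e on O8 at the reactant end of the path, beside a charge of -0.28 e on O8 at the transition state.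

How much bonding remains in the bonds that break? The bond order of N1-O8 at the transition state, 0.36, is larger than that of C2-O7, 0.13. The bond order of N1-O8 at the transition state, 0.36, is smaller than that of C4-C5, 0.85. Among the bonds headed for double-bond character, the saddle point has C5-O7 with a bond order of 1.55 at the transition state and O8-C2 with a bond order of 1.70.

In what sequence do the bonds move? Along the path the bonds change in one stage. Along the path C4-N1 lags behind N1-O8, and along the path C4-C5 lags behind C2-O7. Along the path C4-C5 and C4-N1 change together.

How far has each bond come at the top? C4-N1 stands at 12% of its change in bond order at the transition state, and C4-C5 stands at 20% of its change in bond order. N1-O8 stands at 64% of its change in bond order, and C2-O7 stands at 87% of its change in bond order. On average the four forming and breaking bonds stand at 46% of their change in bond order, with a synchronicity of 0.57 at the transition state. The blind forecast that the transition state would be central holds: the transition state is central.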